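`C1CC1[N+:3](=[CH2:9])[O-:8].NC(=O)[CH:2]=[CH2:4]`

The bonds to make are C9-C2 and O8-C4, the new bonds of `C1CC1[N+:3](=[CH2:9])[O-:8].NC(=O)[CH:2]=[CH2:4]>>NC(=O)[C@H:2]1[CH2:9][N:3](C2CC2)[O:8][CH2:4]1`, and C9-N3 and C2-C4 each drops to a single bond. As drawn, from left to right, this step is a 1,3-dipolar cycloaddition of a nitrone to an alkene. What are you looking at on the left of the arrow? The nitrone `[CH2:9]=[N+:3]([O-:8])C1CC1` has a methylene end, C9, double-bonded to N3. N3 carries the positive formal charge and a cyclopropyl group, and O8, bonded to N3, carries the negative formal charge. The alkene `[CH2:4]=[CH:2]C(N)=O` has its double bond between C2 and C4. What sits on those two atoms? C2 bears the carbamoyl group and one hydrogen, and C4 is a methylene end. Now look at the right of the arrow: what is new in `NC(=O)[C@@H:2]1[CH2:4][O:8][N:3](C2CC2)[CH2:9]1`? You have a five-membered ring, closed by the two new bonds, and the formal charges are gone. C2 is now a stereocentre, bearing C9, C4, the carbamoyl group and its hydrogen. And the saddle point you will hear about? There the reacting atoms form a ring of five atoms, and the saddle's shape is endo, with the amide carbonyl group s-cis to the C2-C4 double bond. Both barriers count from the separated molecules, at B3LYP-D3(BJ)/def2-SVP in the gas phase, with geometries and harmonic frequencies of that level; in this class two molecules meet at the saddle point. A barrier with zero-point energy is the electronic barrier plus the change in the energy that vibrations retain at absolute zero. +1.9 kcal/mol: that is the correction of this step, whose barrier is 3.7 kcal/mol in electronic energy and 5.6 kcal/mol with zero-point energy. Counted over 319 of the class's steps, the correction has a median of +1.6 kcal/mol; the middle four fifths reach from +1.2 kcal/mol to +1.9 kcal/mol; the step told here lies at the upper end of that range. With 1.6 kcal/mol added, the electronic barrier met the barrier with zero-point energy within 0.4 kcal/mol in at least four of five counted steps; the same serves for a further step of the class. On this step the rule predicts 5.3 kcal/mol, the calculation finds 5.6 kcal/mol, 0.3 kcal/mol away, inside the margin.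

How often such an estimate holds was counted on some computed cases of the class; for further cases it may hold less often.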